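On the left of `COC(=O)C[C:1]1=[C:3](C(=O)OC)[C@H:6]2O[C@@H:2]1[CH:9]=[CH:7]2>>COC(=O)C[C:1]#[C:3]C(=O)OC.o1[cH:6][cH:7][cH:9][cH:2]1`, C3 carries a methyl ester directly, while C1 carries a methylene group that leads on to a second methyl ester. C1 and C3 are joined by a double bond. Each of them has a bridgehead neighbour: C3 is bonded to C6, and C1 to C2. C6 and C2 each hold one hydrogen and share the bridging oxygen. C6 is also bonded to C7, and C2 to C9. C7 and C9 are the two carbons of the second double bond, with a hydrogen apiece and no other group.

The skeleton is a six-membered carbon ring with an oxygen bridging across it, and that bridge also marks out two five-membered rings that contain the oxygen.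

Now follow the arrow. Two bonds break in this step, C6-C3 and C2-C1, and the bicycle comes apart into two molecules. One is furan, `[cH:9]1[cH:7][cH:6]o[cH:2]1`, which holds C6, C7, C9, C2 and the bridging oxygen. The other is the alkyne `COC(=O)[C:3]#[C:1]CC(=O)OC`, with the ester on C3 and the methylene chain on C1. Drawn with alternating bonds, the furan ring tells the rest: C6-C7 rises to a double bond, C9-C2 rises to a double bond, and C7-C9 drops to a single bond. C1-C3, double on the left, is a triple bond on the right. No new bond joins atoms that were apart: this is a fragmentation, the reverse of furan adding across the alkyne. The practical question is how high the saddle point of this fragmentation stands.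

Each number in a solvent rests on single points at the gas-phase geometries, in electronic energy at B3LYP-D3(BJ)/def2-SVP, and is set against the gas phase; the barrier is counted from the minimum at the reactant end of the path; up to 0.5 kcal/mol counts as about the same. The starting bicycle is `COC(=O)C[C:1]1=[C:3](C(=O)OC)[C@@H:6]2[CH:7]=[CH:9][C@H:2]1O2`, with C6-C3 and C2-C1 as the bonds that go. The calculation gives the fragmentation a barrier of 39.1 kcal/mol in the gas phase. C3 keeps its ester group through the step. With the conductor-like model, acetonitrile lowers the barrier by 1.0 kcal/mol; toluene lowers it by 0.6 kcal/mol. C1 keeps its methylene group and the ester beyond it. With SMD, acetonitrile lowers the barrier by 0.7 kcal/mol; toluene lowers it by 0.2 kcal/mol: the second counts as about the same as in the gas phase. The bridging oxygen stays bonded to C6 and C2 in the furan. Which of the two continuum models is used, the conductor-like one or SMD, moves the barrier by no more than 0.5 kcal/mol for either solvent. C7 and C9 stay bonded to each other in the furan. The charges are IAO charges. The labelled atoms are the alkene carbons C1 and C3, the bridgehead carbons C2 and C6, and the alkene carbons C7 and C9 of the second double bond; C6-C3 and C2-C1 break, C6-C7 and C9-C2 rise to double bonds, C7-C9 drops to a single bond, and C1-C3 becomes a triple bond. At the transition state the labelled atoms bear about as much charge, signs aside, as at the reactant end of the path. In every 100 steps computed alike whose labelled atoms bear about as much charge, signs aside, at the transition state, acetonitrile in the conductor-like model lowers the barrier in 47, raises it in 18 and leaves it about the same in 35: this step belongs to the 47 with the lower barrier; in SMD acetonitrile lowers this step's barrier.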